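Let us draw both members on the board, the 2-furyl one as `C[S@:1]([CH2:2][C:9](c1ccco1)=[CH2:4])=[O:7]>>C[S:1][O:7][CH2:4][C:9](c1ccco1)=[CH2:2]` and the (methoxycarbonyl)methyl one as `COC(=O)C[C:9](=[CH2:4])[CH2:2][S@@:1](C)=[O:7]>>COC(=O)C[C:9]([CH2:4][O:7][S:1]C)=[CH2:2]`. We read the drawings outward from sulfur. S1 carries a methyl group and the oxygen O7, and it is bonded to the methylene carbon C2. C2 is joined to C9, and C9 is double-bonded to the terminal methylene carbon C4. The one change sits on C9, the middle carbon of the allyl unit: a 2-furyl ring in one member, a (methoxycarbonyl)methyl group in the other. C9 stands between C2 and C4, the two carbons where a bond breaks and a bond forms. C4-O7 forms and C2-S1 breaks, while C9-C2 rises to a double bond, and C4-C9 and S1-O7 each drop to a single bond. The reacting atoms S1, C2, C9, C4 and O7 form a ring of five atoms at the transition state.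

The forecaster reasoned that a group on C9 would act mainly through conjugation with the pi system and through polarization of a somewhat dipolar transition state. The forecaster argued that a saturated carbon would cut the ester off from the alkene, and that the barrier would stay close to that of a plain alkyl case. The forecaster pictured the 2-furyl ring as electron-rich and conjugated with the alkene throughout. The forecaster reasoned that the ring could donate into the allyl system as the carbon-sulfur bond loosened. That should give the transition state more stabilization than the reactant. The forecaster concluded that the 2-furyl member would have the lower barrier, and the forecaster guessed a size for that gap as well.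

Unless something else is named, an energy here is an electronic energy at ωB97M-V/def2-TZVP on geometries from B3LYP-D3(BJ)/def2-SVP in the gas phase, and a barrier is counted from the reactant at its lowest located minimum. The blind forecast that the 2-furyl member would have the lower barrier holds: the barrier in electronic energy above the reactant at its lowest located minimum at ωB97M-V/def2-TZVP//B3LYP-D3(BJ)/def2-SVP in the gas phase for the (methoxycarbonyl)methyl member, 29.9 kcal/mol, is higher than that for the 2-furyl member, 25.6 kcal/mol. The size of the gap: the blind forecast of 1.5 kcal/mol for the gap by which the 2-furyl member would lie below the other, both barriers taken in electronic energy above the reactant at its lowest located minimum at ωB97M-V/def2-TZVP//B3LYP-D3(BJ)/def2-SVP in the gas phase, came out 2.8 kcal/mol too small. Side by side on the board, the barrier in electronic energy above the reactant at its lowest located minimum at ωB97M-V/def2-TZVP//B3LYP-D3(BJ)/def2-SVP in the gas phase of the 2-furyl member lies 4.3 kcal/mol below that of the (methoxycarbonyl)methyl member.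

Now we look at the two saddle points, one bond at a time. By bond order is meant the Wiberg bond order in the IAO basis, by charge the IAO charge, at B3LYP-D3(BJ)/def2-SVP. We begin at C4, with the bond that forms. The optimised structures have C4-O7 at 2.04 Å at the transition state of the 2-furyl member and C4-O7 at 2.07 Å at the transition state of the (methoxycarbonyl)methyl member. Then we ask about the other end of the allyl unit, where C2-S1 at the transition state of the (methoxycarbonyl)methyl member, 2.51 Å, is longer than that bond at the transition state of the 2-furyl member, 2.44 Å. We can also compare the two reacting bonds within one saddle point, and at the transition state of the (methoxycarbonyl)methyl member, C4-O7 is less advanced than C2-S1. Where does each saddle point stand along the path? The transition state is central in both members. Now we look at the sulfur atom, and the charge on S1 at the transition state of the 2-furyl member, 0.68 e, is more positive than that at the transition state of the (methoxycarbonyl)methyl member, 0.65 e. For the other reacting atoms, the two members are about the same in the charge on C4, the charge on C2 and the charge on O7, all at the transition state. Where does the step end? The reaction energy in electronic energy between the separate, relaxed molecules of the two sides at ωB97M-V/def2-TZVP//B3LYP-D3(BJ)/def2-SVP in the gas phase for the 2-furyl member, -0.2 kcal/mol, is lower than that for the (methoxycarbonyl)methyl member, 2.1 kcal/mol. One more pair of barriers belongs on the board, and the barrier in electronic energy above the reactant at its lowest located minimum at B3LYP-D3(BJ)/def2-SVP in the gas phase for the 2-furyl member, 13.8 kcal/mol, is lower than that for the (methoxycarbonyl)methyl member, 15.8 kcal/mol.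

Does the barrier go along with the C2-S1 distance at the transition state?

In this pair the lower barrier in electronic energy above the reactant at its lowest located minimum at ωB97M-V/def2-TZVP//B3LYP-D3(BJ)/def2-SVP in the gas phase goes with the shorter C2-S1 distance at the transition state. By experiment, the equilibrium between an allylic sulfoxide and its sulfenate usually lies on the side of the sulfoxide.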